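`CC(C)/[CH:3]=[CH:8]\[CH2:7][O:4][C:1]#[N:6]>>CC(C)[C@@H:3]([CH:8]=[CH2:7])[N:6]=[C:1]=[O:4]`

`CC(C)O/[CH:3]=[CH:8]\[CH2:7][O:4][C:1]#[N:6]>>CC(C)O[C@@H:3]([CH:8]=[CH2:7])[N:6]=[C:1]=[O:4]`

The two reactions shown share their class: either one, taken from left to right as drawn, is a [3,3]-sigmatropic rearrangement of an allylic cyanate or thiocyanate to an isocyanate or isothiocyanate.

One group is swapped between these two structures: the isopropyl member has an isopropyl group on C3, and the isopropoxy member has an isopropoxy group there, tied to C3 through its own oxygen. On the left-hand side of each reaction stands an open-chain allylic cyanate. C3 is double-bonded to C8, C8 is singly bonded to the methylene carbon C7, and C7 is bonded to O4, which carries the cyano group, with C1 triple-bonded to N6. On the right-hand side stands an isocyanate. The changes are the same in both members. N6-C3 is a new bond that the left-hand side lacks. O4-C7 breaks, which takes the cyanate oxygen off the methylene carbon. C7-C8 rises to a double bond, and C8-C3 drops to a single bond. C1-O4 rises to a double bond, and N6-C1 drops to a double bond. The changed group sits directly on an atom whose bonds change, on both sides of the arrow: on the left on C3 as an alkene carbon, on the right on C3 as the carbon bearing N6.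

The same structures, those optimised at B3LYP-D3(BJ)/def2-SVP, are used at both levels; what is compared throughout is the electronic reaction energy in the gas phase; two reaction energies within 1.0 kcal/mol of each other are too close to call; otherwise the more negative one is named as the lower; a reaction energy is, for both members, the difference between the reactant and the product, each at its lowest located minimum, left-hand side subtracted from right-hand side.

The reaction energies at M06-2X/def2-TZVP are -26.0 kcal/mol (the isopropyl member) and -21.4 kcal/mol (the isopropoxy member), so that the isopropyl member lies 4.6 kcal/mol lower.

At ωB97M-V/def2-TZVP, -27.0 kcal/mol is computed as the reaction energy of the isopropyl member, -23.0 kcal/mol as that of the isopropoxy member; the two differ by 4.0 kcal/mol, with the isopropyl member the lower.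

The difference, the isopropoxy member's reaction energy less the isopropyl member's, is itself a reaction energy: that of a formal exchange, the isopropoxy member's reaction run forwards and the isopropyl member's run backwards.

The isopropyl member's reaction energy shifts by -1.0 kcal/mol between M06-2X/def2-TZVP and ωB97M-V/def2-TZVP; the isopropoxy member's shifts by -1.6 kcal/mol: the difference goes from +4.6 kcal/mol to +4.0 kcal/mol, a change of 0.6 kcal/mol.

The count for this class covers 206 pairs built from 148 reactions: a reaction energy shifts by 1.7 kcal/mol in the median, a difference by 0.4 kcal/mol (sizes only); eight in ten differences change by 0.7 kcal/mol at most; for the 148 pairs that can be ranked at M06-2X/def2-TZVP, the ranking at ωB97M-V/def2-TZVP is the same in 142, reversed in none and too close to call in 6; that count includes this pair.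

For one more pair from the class, take the difference at ωB97M-V/def2-TZVP to be its value at M06-2X/def2-TZVP: within 0.7 kcal/mol of that value eight times out of ten; of the 148 ranked pairs the ranking survives in 142; one reaction energy alone shifts by 1.7 kcal/mol in the median, at least double the 0.4 kcal/mol of a difference; what is measured is the change of level, not the error of either level.

In this pair the difference changes by 0.6 kcal/mol, within the rule's 0.7 kcal/mol; at M06-2X/def2-TZVP as at ωB97M-V/def2-TZVP, the lower reaction energy belongs to the isopropyl member.

How often such an estimate holds was counted on some computed cases of the class; for further cases it may hold less often.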